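`FC(F)(F)/[C:1](=[CH:6]/[C:4](c1ccco1)=[O:5])[O:8][SiH3:2]`

Two bonds have to change partners: O8-Si2 breaks and O5-Si2 forms, and the silyl group passes from one oxygen to the other. The reaction as drawn is `FC(F)(F)/[C:1](=[CH:6]/[C:4](c1ccco1)=[O:5])[O:8][SiH3:2]>>FC(F)(F)[C:1](/[CH:6]=[C:4](/c1ccco1)[O:5][SiH3:2])=[O:8]`.

As drawn, from left to right, this step is a 1,5-shift of a silyl group between the two oxygens of a silyl enol ether of a 1,3-dicarbonyl compound.

In the reactant, silicon is bonded to O8 on C1, the carbon that carries the trifluoromethyl group. O5 is the carbonyl oxygen on C4, the carbon that carries the furan ring, and C6 links C1 to C4. The drawn structures demand more than the silicon move. C1-O8 rises to a double bond and O5-C4 drops to a single bond. C4-C6 rises to a double bond and C6-C1 drops to a single bond.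

How high is the saddle point between these two structures? And how many different numbers can that one saddle point carry?

What follows is electronic energy at ωB97M-V/def2-TZVP on geometries from B3LYP-D3(BJ)/def2-SVP in the gas phase wherever nothing else is named, with each barrier counted from the reactant at its lowest located minimum. On that footing, the calculation finds a 5.7 kcal/mol barrier in electronic energy above the reactant at its lowest located minimum at ωB97M-V/def2-TZVP//B3LYP-D3(BJ)/def2-SVP in the gas phase.

What becomes of this height as terms join the bare energy? Zero-point energy comes in at the start of that road, with a 5.7 kcal/mol barrier in electronic energy with zero-point energy above the reactant at its lowest located minimum at ωB97M-V/def2-TZVP//B3LYP-D3(BJ)/def2-SVP in the gas phase. Thermal terms then bring a 5.2 kcal/mol barrier in enthalpy above the reactant at its lowest located minimum at ωB97M-V/def2-TZVP//B3LYP-D3(BJ)/def2-SVP in the gas phase. The next kind of energy on the road yields a 6.7 kcal/mol barrier in free energy (harmonic, 1 atm) above the reactant at its lowest located minimum at ωB97M-V/def2-TZVP//B3LYP-D3(BJ)/def2-SVP in the gas phase. A separate treatment of the low modes leads to a 6.3 kcal/mol barrier in free energy (low modes after Grimme, 1 atm) above the reactant at its lowest located minimum at ωB97M-V/def2-TZVP//B3LYP-D3(BJ)/def2-SVP in the gas phase.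

What does the choice of reference do? For a dissolved species, the standard state of a free energy is the fixed concentration at which that species is taken to be present. With that reference, the harmonic treatment brings a 6.7 kcal/mol barrier in free energy (harmonic, 1 M) above the reactant at its lowest located minimum at ωB97M-V/def2-TZVP//B3LYP-D3(BJ)/def2-SVP in the gas phase. The treatment of the low modes brings a 6.3 kcal/mol barrier in free energy (low modes after Grimme, 1 M) above the reactant at its lowest located minimum at ωB97M-V/def2-TZVP//B3LYP-D3(BJ)/def2-SVP in the gas phase.

How does the height depend on the method applied to one fixed set of structures? The barrier in electronic energy above the reactant at its lowest located minimum in the gas phase, always with the saddle point and the minima on both sides as optimised at B3LYP-D3(BJ)/def2-SVP, comes to 5.7 kcal/mol at B3LYP-D3(BJ)/def2-SVP, 4.6 kcal/mol at B3LYP-D3(BJ)/6-31G(d), 4.4 kcal/mol at PBE0-D3(BJ)/def2-TZVP and 5.7 kcal/mol at ωB97M-V/def2-TZVP. Two of these figures can be set against the one from the optimisation itself. Here, set against B3LYP-D3(BJ)/def2-SVP, B3LYP-D3(BJ)/6-31G(d)//B3LYP-D3(BJ)/def2-SVP lowers the barrier, counted from the reactant at its lowest located minimum, by 1.1 kcal/mol, both in electronic energy in the gas phase. Likewise, set against B3LYP-D3(BJ)/def2-SVP, PBE0-D3(BJ)/def2-TZVP//B3LYP-D3(BJ)/def2-SVP lowers the barrier, counted from the reactant at its lowest located minimum, by 1.3 kcal/mol, both in electronic energy in the gas phase.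

What does a surrounding continuum do to the saddle point? Two solvents and two models answer this. In the calculation, going from the gas phase to a conductor-like polarizable continuum model of toluene at B3LYP-D3(BJ)/def2-SVP, in electronic energy, moves the barrier, counted from the reactant at its lowest located minimum, by 0.6 kcal/mol, which counts as about the same. Next, going from the gas phase to the SMD (solvation model based on density) continuum model of toluene at B3LYP-D3(BJ)/def2-SVP, in electronic energy, moves the barrier, counted from the reactant at its lowest located minimum, by 0.6 kcal/mol, which counts as about the same. The second solvent comes in the same two models. Here, going from the gas phase to a conductor-like polarizable continuum model of acetonitrile at B3LYP-D3(BJ)/def2-SVP, in electronic energy, lowers the barrier, counted from the reactant at its lowest located minimum, by 1.3 kcal/mol. Finally, going from the gas phase to the SMD (solvation model based on density) continuum model of acetonitrile at B3LYP-D3(BJ)/def2-SVP, in electronic energy, lowers the barrier, counted from the reactant at its lowest located minimum, by 1.5 kcal/mol.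

Where does the step lead?

The path ends with a 0.3 kcal/mol reaction energy in electronic energy between the minima at the two ends of the path at B3LYP-D3(BJ)/def2-SVP in the gas phase.

The calculation also finds a 1.1 kcal/mol reaction energy in electronic energy between the minima at the two ends of the path at ωB97M-V/def2-TZVP//B3LYP-D3(BJ)/def2-SVP in the gas phase.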